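In `c1cc[n:2]cc1.C1CC[CH:6]([Cl:9])C1>>c1cc[n+:2]([CH:6]2CCCC2)cc1.[Cl-:9]`, N2 is the ring nitrogen of pyridine, with a ring carbon on each side. The chloride `[Cl:9][CH:6]1CCCC1` is a five-membered ring of carbon atoms. C6 is the ring carbon that carries Cl9 and one hydrogen, and two ring methylene groups stand next to it. The left side shows two neutral molecules. The right side shows a formal positive charge on N2, with the cyclopentyl group on that nitrogen, and a chloride anion. The step drawn here, read from left to right, is a Menshutkin-type alkylation of an azine at nitrogen by an alkyl halide. Two bonds change on the way across: N2-C6 forms and C6-Cl9 breaks.

From these structures one would expect pyridine to be a moderate nucleophile at nitrogen. A secondary carbon should slow the attack from the side opposite Cl9, and the flattening of that carbon within its ring should add to the cost. Chloride would be a reasonable leaving group and no outstanding one. The forecaster judged the barrier from these three points. The forecaster expected the products to lie above the neutral reactants since the medium would stabilise the ions less well than a protic one would.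

What follows is electronic energy at ωB97M-V/def2-TZVP on geometries from B3LYP-D3(BJ)/ma-def2-SVP (with p functions on hydrogen) in a conductor-like polarizable continuum model of acetonitrile wherever nothing else is named, with each barrier counted from the separated molecules; the geometries were optimised in that medium too. For the step as drawn, the calculation arrives at a barrier in electronic energy above the separated molecules at ωB97M-V/def2-TZVP//B3LYP-D3(BJ)/ma-def2-SVP (with p functions on hydrogen) in a conductor-like polarizable continuum model of acetonitrile that comes to 20.0 kcal/mol. For the climb itself, the blind forecast of 28.0 kcal/mol for the barrier in electronic energy above the separated molecules at ωB97M-V/def2-TZVP//B3LYP-D3(BJ)/ma-def2-SVP (with p functions on hydrogen) in a conductor-like polarizable continuum model of acetonitrile was 8.0 kcal/mol too high.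

That number is one way of quoting one saddle point. The kinds of energy come next, each counted from the same separated molecules. With zero-point energy, the calculation has a barrier in electronic energy with zero-point energy above the separated molecules at ωB97M-V/def2-TZVP//B3LYP-D3(BJ)/ma-def2-SVP (with p functions on hydrogen) in a conductor-like polarizable continuum model of acetonitrile that comes to 19.7 kcal/mol. The next kind shows a barrier in enthalpy above the separated molecules at ωB97M-V/def2-TZVP//B3LYP-D3(BJ)/ma-def2-SVP (with p functions on hydrogen) in a conductor-like polarizable continuum model of acetonitrile that comes to 20.1 kcal/mol. The free energy of activation is the free-energy difference between the transition state and the reactants in their standard state, the quantity that enters the rate of a step. The harmonic treatment yields a barrier in free energy (harmonic, 1 atm) above the separated molecules at ωB97M-V/def2-TZVP//B3LYP-D3(BJ)/ma-def2-SVP (with p functions on hydrogen) in a conductor-like polarizable continuum model of acetonitrile that comes to 30.4 kcal/mol. The treatment of low modes yields a barrier in free energy (low modes after Grimme, 1 atm) above the separated molecules at ωB97M-V/def2-TZVP//B3LYP-D3(BJ)/ma-def2-SVP (with p functions on hydrogen) in a conductor-like polarizable continuum model of acetonitrile that comes to 31.6 kcal/mol. The standard state then enters, with a barrier in free energy (harmonic, 1 M) above the separated molecules at ωB97M-V/def2-TZVP//B3LYP-D3(BJ)/ma-def2-SVP (with p functions on hydrogen) in a conductor-like polarizable continuum model of acetonitrile that comes to 28.5 kcal/mol and a barrier in free energy (low modes after Grimme, 1 M) above the separated molecules at ωB97M-V/def2-TZVP//B3LYP-D3(BJ)/ma-def2-SVP (with p functions on hydrogen) in a conductor-like polarizable continuum model of acetonitrile that comes to 29.7 kcal/mol.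

So far the count has started from the separated molecules. The reactant end of the path is a minimum of its own, the complex of the two partners, and the count can start there as well. Counted from that complex, the calculation has a barrier in electronic energy above the complex of the two partners at ωB97M-V/def2-TZVP//B3LYP-D3(BJ)/ma-def2-SVP (with p functions on hydrogen) in a conductor-like polarizable continuum model of acetonitrile that comes to 23.6 kcal/mol. Enthalpy shows a barrier in enthalpy above the complex of the two partners at ωB97M-V/def2-TZVP//B3LYP-D3(BJ)/ma-def2-SVP (with p functions on hydrogen) in a conductor-like polarizable continuum model of acetonitrile that comes to 22.3 kcal/mol. Free energy shows a barrier in free energy (harmonic, 1 M) above the complex of the two partners at ωB97M-V/def2-TZVP//B3LYP-D3(BJ)/ma-def2-SVP (with p functions on hydrogen) in a conductor-like polarizable continuum model of acetonitrile that comes to 25.5 kcal/mol in the harmonic treatment and a barrier in free energy (low modes after Grimme, 1 M) above the complex of the two partners at ωB97M-V/def2-TZVP//B3LYP-D3(BJ)/ma-def2-SVP (with p functions on hydrogen) in a conductor-like polarizable continuum model of acetonitrile that comes to 23.9 kcal/mol with the low modes treated after Grimme.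

Where the step leads is the last question. The path has a reaction energy in electronic energy between the minima at the two ends of the path at ωB97M-V/def2-TZVP//B3LYP-D3(BJ)/ma-def2-SVP (with p functions on hydrogen) in a conductor-like polarizable continuum model of acetonitrile that comes to -13.6 kcal/mol. The same path has a reaction energy in electronic energy between the minima at the two ends of the path at B3LYP-D3(BJ)/ma-def2-SVP (with p functions on hydrogen) in a conductor-like polarizable continuum model of acetonitrile that comes to -21.2 kcal/mol. The two sides have a reaction energy in electronic energy between the separate, relaxed molecules of the two sides at ωB97M-V/def2-TZVP//B3LYP-D3(BJ)/ma-def2-SVP (with p functions on hydrogen) in a conductor-like polarizable continuum model of acetonitrile that comes to -11.3 kcal/mol. The blind forecast of 6.0 kcal/mol for the reaction energy in electronic energy between the separate, relaxed molecules of the two sides at ωB97M-V/def2-TZVP//B3LYP-D3(BJ)/ma-def2-SVP (with p functions on hydrogen) in a conductor-like polarizable continuum model of acetonitrile was 17.3 kcal/mol too high.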